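A: On seeing `[H]/N=C(/C=O)O[CH:8]=[O:9]` beside `[H]/N=C(/C=O)[O+]=[C-:8][OH:9]`, the forecaster thought of a hydrogen hopping between two atoms that are already joined to each other. In the drawn structures H8 sits on the formyl carbon C8 of the ester group, and O9 is the doubly bonded oxygen on that same carbon.

B: What has to change, read off the drawings alone?

A: C8-H8 breaks and O9-H8 forms. C8, H8 and O9 are the reacting atoms, so the transition state holds a ring of three atoms. In the product C8 carries two oxygen atoms and nothing else.

B: How did the forecaster get from that ring to a height for the barrier?

A: The forecaster reasoned that a hydrogen crossing between directly bonded atoms would have to pass through a tight triangle with poor overlap. It expected a very costly crossing on those grounds. The forecaster argued that the two oxygen atoms on C8 should feed their lone pairs into the divalent carbon of the product. It reasoned that this help should pull the barrier below that of the same shift in a plain aldehyde. The forecaster judged that the imine-bearing fragment on the ester oxygen would weaken that help only slightly.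

B: And where along the way did it put the saddle point?

A: The forecaster assumed that the step would cost a great deal of energy overall, since a carbonyl double bond would be given up for a carbene. It concluded that the transition state should therefore be late.

B: The two partial bonds to H8?

A: The forecaster reasoned that in a triangle both contacts would have to be of comparable length. It expected the bond from carbon to be stretched about as much as the bond to oxygen was still uncompressed, and it guessed the same value for both.

B: Then the geometry. What does H8 look like at the ends of the path?

A: The calculation starts with C8-H8 at 1.11 Å at the reactant end of the path and finishes with O9-H8 at 0.97 Å at the product end of the path. At the saddle point it gives O9-H8 at 1.22 Å and C8-H8 at 1.25 Å at the transition state.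

B: Lengths alone say nothing on how the electrons have moved. What do the bond orders give?

A: A word on definitions: charges are IAO charges and bond orders are Wiberg bond orders in the IAO basis, at B3LYP-D3(BJ)/def2-SVP. With that, the calculation finds a C8-H8 bond order of 0.52 at the transition state and an O9-H8 bond order of 0.32. The bond between the two heavy atoms shows a C8-O9 bond order of 1.67.

B: Expressed as progress?

A: By the calculation, the two forming and breaking bonds have made 38% of their change in bond order on average. As for the course of the path, along the path the bonds change in one stage.

B: Does the migrating hydrogen carry charge with it?

A: The calculation puts a charge of 0.13 e on H8 at the reactant end of the path and a charge of 0.36 e on H8 at the transition state. For the carbon it gives a charge of 0.41 e on C8 at the reactant end of the path and a charge of 0.18 e on C8 at the transition state.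

B: Now the energies. On what footing?

A: For everything that comes next, the level is ωB97M-V/def2-TZVP//B3LYP-D3(BJ)/def2-SVP in the gas phase and the energies are given in electronic energy, unless something else is named; a barrier is counted from the minimum at the reactant end of the path. The calculation gives a reaction energy of 42.5 kcal/mol in electronic energy between the minima at the two ends of the path at ωB97M-V/def2-TZVP//B3LYP-D3(BJ)/def2-SVP in the gas phase.

B: And the climb itself, also with the other functionals?

A: According to the calculation, the same saddle point gives a barrier in electronic energy above the minimum at the reactant end of the path in the gas phase of 81.8 kcal/mol at B3LYP-D3(BJ)/def2-SVP, 81.0 kcal/mol at M06-2X/def2-TZVP and 79.4 kcal/mol at ωB97M-V/def2-TZVP.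

B: Take the guesses one at a time. The height?

A: On the barrier, the blind forecast of 70.0 kcal/mol for the barrier in electronic energy above the minimum at the reactant end of the path at ωB97M-V/def2-TZVP//B3LYP-D3(BJ)/def2-SVP in the gas phase came out 9.4 kcal/mol too low.

B: The place of the saddle point?

A: On that, the blind forecast that the transition state would be late does not hold: the saddle point is early.

B: The forming bond?

A: For the contact to oxygen, the blind forecast of 1.25 Å for O9-H8 at the transition state came out 0.03 Å too long, which counts as a hit.

B: And the breaking one?

A: For the contact to carbon, the forecast of 1.25 Å for C8-H8 came out exactly right, which counts as a hit.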